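`C[C:1](N)([C@H]1[O:4][C@H:9]1O)[CH3:2]`

C1 carries the amino group, two methyl groups, one of them C2, and a bond to a carbon of a three-membered ring. That ring also holds O4 and C9, and C9 bears a hydroxyl group. The reaction as drawn is `C[C:1](N)([C@H]1[O:4][C@H:9]1O)[CH3:2]>>C[C@:1]1(N)[C@H]([C@@H:9](O)[CH3:2])[O:4]1`. Two bonds form, C9-C2 and C1-O4, and two break, C1-C2 and C9-O4. C2 moves from C1 to C9, while O4 leaves C9 and closes a new three-membered ring onto C1.

The forecaster reasoned that the hydroxyl group on C9 would make the ring bond C9-O4 the weak point. That bond should stretch and leave C9 electrophilic. C9 should then pull C2 across from C1, and positive charge should grow on C1 beside the amino group. O4 should swing onto C1 only once the methyl group had crossed. The forecaster concluded that C1-C2 would break clearly ahead of the forming of C1-O4. The path should run in two recognisable stages through one saddle, with ring opening and methyl migration and then ring closure. The saddle should come with the methyl group midway between C1 and C9 and the old ring open, and the forecaster judged that position central. The forecaster reasoned that breaking the ring bond without acid and moving a methyl group would be costly even with the hydroxyl and amino groups assisting.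

Energies are given in electronic energy at B3LYP-D3(BJ)/def2-SVP in the gas phase, unless something else is named, and a barrier is counted from the minimum at the reactant end of the path. Bond orders are Wiberg bond orders in the IAO basis.

How long are C9-O4 and C1-C2 partway up the climb? 26% into the stretch of the path in which the bonds change, the electronic energy at B3LYP-D3(BJ)/def2-SVP in the gas phase stands at 68.7 kcal/mol above the minimum at the reactant end of the path; C9-C2 is 2.39 Å long (bond order 0.07), C1-O4 is 2.54 Å long (0.09), C1-C2 is 1.74 Å long (0.87), C9-O4 is 2.25 Å long (0.43).

Where does the transition state lie? The transition state comes at 36% of the stretch of the path in which the bonds change. The blind forecast that the transition state would be central holds: the four forming and breaking bonds have made 43% of their change in bond order at the transition state, on average: by that measure (under 40% early, over 60% late) it is central; where it lies on the way, in per cent of the stretch, is another measure. As for the form of the path, the blind forecast that the path would run in two stages does not hold: the path runs in one stage.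

In what sequence do the bonds change? Along the path C9-O4 changes before C9-C2, and along the path C9-C2 changes before C1-O4. Concerning C1-C2 and C1-O4, the blind forecast that C1-C2 would change before C1-O4 along the path holds: along the path C1-C2 changes before C1-O4. At C1, C1-O4 is half changed at 82% of the stretch of the path in which the bonds change.

How do the new bonds C9-C2 and C1-O4 stand past the transition state? 75% into the stretch of the path in which the bonds change, the electronic energy at B3LYP-D3(BJ)/def2-SVP in the gas phase stands at 23.9 kcal/mol above the minimum at the reactant end of the path; C9-C2 is 1.54 Å long (bond order 1.00), C1-O4 is 2.11 Å long (0.38), C1-C2 is 2.71 Å long (0.01), C9-O4 is 2.53 Å long (0.08).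

The point at 75% of that stretch is not the path's end: its energy stands 26.8 kcal/mol above the minimum at the product end of the path. The step has a reaction energy of -2.9 kcal/mol in electronic energy between the minima at the two ends of the path at B3LYP-D3(BJ)/def2-SVP in the gas phase.

How high is the saddle over the reactant end? The calculation gives a barrier in electronic energy above the minimum at the reactant end of the path at ωB97M-V/def2-TZVP//B3LYP-D3(BJ)/def2-SVP in the gas phase that comes to 89.7 kcal/mol. The path itself has a barrier in electronic energy above the minimum at the reactant end of the path at B3LYP-D3(BJ)/def2-SVP in the gas phase that comes to 83.7 kcal/mol. The blind forecast of 36.0 kcal/mol for the barrier in electronic energy above the minimum at the reactant end of the path at B3LYP-D3(BJ)/def2-SVP in the gas phase was 47.7 kcal/mol too low.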